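On seeing `COC(=O)C[C:5]#[N+:9][S-:4].C/[CH:8]=[CH:1]/C=O>>COC(=O)C[C:5]1=[N:9][S:4][C@@H:1](C=O)[C@@H:8]1C`, the forecaster thought of the aldehyde group and what it would do to the alkene. As drawn, from left to right, this step is a 1,3-dipolar cycloaddition of a nitrile sulfide to an alkene. Partner A is `COC(=O)C[C:5]#[N+:9][S-:4]`, which bears S4, C5 and N9, and partner B is `C/[CH:8]=[CH:1]/C=O`, which bears C1 and C8.

What can be read off the drawing before anything else? S4 and C5 are the two ends of partner A, with N9 between them, and the drawing puts a formal positive charge on N9 and a formal negative charge on S4. C5 carries a chain that ends in the ester group. C1 carries the aldehyde group, and C8 carries the methyl group. The bonds C5-C8 and S4-C1 form, and C8-C1 drops to a single bond. C5-N9 is drawn triple on the left and double on the right. The product as drawn contains a five-membered ring.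

What would somebody expect from this alone? The forecaster reasoned that the aldehyde group would pull electron density out of the alkene and make C8 the electrophilic end. It mistook C5 for the nucleophilic end of partner A, though in a nitrile sulfide that end is the sulfur. The forecaster expected C5-C8 to be appreciably formed at the transition state, because, on this mistaken premise, that bond would join the nucleophilic end to the electrophilic one. S4-C1 was expected to trail well behind, and the forecaster argued that the size of sulfur would add to its length. The forecaster judged partner A to be a reactive, short-lived dipole with a small gap to the alkene. It expected a strongly exothermic step, and it reasoned that the weak binding of the complex would have to be given up on the way to the barrier. The forecaster concluded that the transition state should be central, given that exothermicity and the fairly advanced carbon-carbon bond.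

Is there a saddle point at all, and how many stages does the path have? The calculation locates a transition state with a single imaginary frequency of 335i cm-1. Along the path the bonds change in one stage.

How long is the leading question's bond, the one between the two carbons? The optimised structure has C5-C8 measuring 2.18 Å at the transition state. The forecast of 2.15 Å for C5-C8 is 0.03 Å shorter than the calculated value and counts as a hit.

And the bond to sulfur? The same structure has S4-C1 measuring 2.82 Å. The forecast of 2.55 Å for S4-C1 is 0.27 Å shorter than the calculated value.

What are these lengths to be set against? The finished ring has C5-C8 measuring 1.53 Å at the product end of the path and S4-C1 measuring 1.87 Å.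

Next come the energies, and their terms must be fixed beforehand: what follows is electronic energy at PBE0-D3(BJ)/def2-TZVP on geometries from B3LYP-D3(BJ)/def2-SVP in the gas phase wherever nothing else is named, with each barrier counted from the complex of the two partners. The step as a whole has a reaction energy in electronic energy between the minima at the two ends of the path at PBE0-D3(BJ)/def2-TZVP//B3LYP-D3(BJ)/def2-SVP in the gas phase that comes to -43.9 kcal/mol. The climb itself comes out as a barrier of 8.2 kcal/mol in electronic energy above the complex of the two partners at PBE0-D3(BJ)/def2-TZVP//B3LYP-D3(BJ)/def2-SVP in the gas phase. The blind forecast of 14.0 kcal/mol for the barrier in electronic energy above the complex of the two partners at PBE0-D3(BJ)/def2-TZVP//B3LYP-D3(BJ)/def2-SVP in the gas phase lies 5.8 kcal/mol over the calculated value.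

What is paid on that climb, and by whom? The electronic distortion energy of partner A at B3LYP-D3(BJ)/def2-SVP in the gas phase, 15.7 kcal/mol, is larger than that of partner B, 6.5 kcal/mol. Against that price stands an electronic interaction energy of -23.1 kcal/mol between the two distorted partners at the transition state at B3LYP-D3(BJ)/def2-SVP in the gas phase.

Which pair of orbitals faces the narrower gap? The gap from the HOMO of partner A to the LUMO of partner B at B3LYP-D3(BJ)/def2-SVP, 4.1 eV, is smaller than the gap from the HOMO of partner B to the LUMO of partner A at B3LYP-D3(BJ)/def2-SVP, 6.4 eV.

Does charge actually pass between the partners, and how far have the bonds come? Two terms need defining here: by bond order is meant the Wiberg bond order in the IAO basis, by charge the IAO charge, at B3LYP-D3(BJ)/def2-SVP. Partner A has given up 0.09 e of charge at the transition state, and partner B has taken up 0.09 e of charge at the transition state. On the sulfur end the path runs from a charge of -0.10 e on S4 at the reactant end of the path to a charge of 0.06 e on S4 at the transition state.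

Now the bonds themselves. The two forming bonds show a bond order of 0.30 for C5-C8 and a bond order of 0.19 for S4-C1. The two drawn multiple bonds show a bond order of 2.16 for C5-N9 and a bond order of 1.54 for C8-C1. C5-C8 has covered 31% of the way to its product bond order, and S4-C1 has covered 20% of the way to its product bond order. The two forming bonds have made 26% of their change in bond order on average.

What moves in the imaginary mode? Of the stretching of the two forming bonds in the imaginary mode, C5-C8 makes up 85%. The step also carries a synchronicity of 0.78 at the transition state.

Where, then, does the transition state stand on the path? The blind forecast that the transition state would be central does not hold: the transition state is early.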